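The reactant `C=[C:2](OC(=O)O)[CH2:1][OH:4]` has a hydroxyl group on C1, through O4, and two hydrogens on the same carbon, one of them named H1. Its neighbour C2 is an alkene carbon: it carries a terminal methylene end through a double bond, and an oxygen that links it to a carbonate group ending in a hydroxyl. The reaction as drawn is `C=[C:2](OC(=O)O)[CH2:1][OH:4]>>[H]/[O+:4]=[C-:1]/[H].C=[CH:2]OC(=O)O`.

The steps classed with this one are steps that start from one molecule, taken from two public data sets and computed anew; they share one pattern of bonds with it: a carbon-hydrogen bond forms, a carbon-carbon bond breaks, a carbon-hydrogen bond breaks and a carbon-oxygen single bond becomes a double bond. Of a structure only the changing bonds, and which of them have an atom in common, decide on membership; 10 non-hydrogen atoms is the largest member's size.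

Which bonds change in this molecule, and between which atoms? C1-H1 breaks and C2-H1 forms, with H1 as the hydrogen shared by these two bonds. C1-C2 breaks in the same step, and C1-O4 rises to a double bond. At the saddle point C1, C2 and H1 form a ring of three atoms, and O4 lies outside it.

What is new in the products? One molecule gives two. C1 and O4 carry no formal charge in the reactant. In the one-carbon product `[H]/[C-:1]=[O+:4]/[H]`, C1 bears a single hydrogen and a formal negative charge, and O4 bears its hydrogen and a formal positive charge. In the other product, `C=[CH:2]OC(=O)O`, the former H1 stands on C2 in the place that C1 held, next to the methylene end and the carbonate oxygen.

One level throughout, B3LYP-D3(BJ)/def2-SVP, geometries and harmonic frequencies included; 298.15 K, an ideal gas at 1 atm; in this class one molecule passes through the saddle point; each barrier is taken from the minimum at the reactant end of the path. To the electronic barrier are added the changes in zero-point energy and thermal enthalpy and the entropy term, which is minus the temperature times the change in entropy. This step's barrier: 82.4 kcal/mol in electronic energy, 75.8 kcal/mol in free energy; the correction is -6.6 kcal/mol. The entropy term alone comes to -1.6 kcal/mol: a single molecule keeps its translation and nearly all its rotation on the way to the saddle point. 199 steps counted for the class: a median correction of -4.2 kcal/mol, four in five between -6.1 kcal/mol and -3.2 kcal/mol; this step's correction lies under that range. Taking 4.2 kcal/mol off the electronic barrier of each of these steps gave the one in free energy to within 1.9 kcal/mol in at least four cases in five: the margin to keep. Checked on this step itself: 78.2 kcal/mol from the rule, 75.8 kcal/mol from the calculation, a distance of 2.4 kcal/mol, outside the margin. With the geometries unchanged, a better level, ωB97M-V/def2-TZVP, gives this step an electronic barrier of 89.8 kcal/mol.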